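What does the step `CC(=O)OCC(C)(C)[C:6]#[CH:4].C[S:2][OH:5]>>CC(=O)OCC(C)(C)[C:6](=[CH2:4])[S@@:2](C)=[O:5]` make and break, and where does it stand among the steps of its class? C4-H5 and C6-S2 have to be made, and O5-H5 has to be broken. The step drawn here, read from left to right, is a syn addition of a sulfenic acid to an alkyne over five centres, giving the vinyl sulfoxide. Two molecules stand on the left. One, `[CH:4]#[C:6]C(C)(C)COC(C)=O`, is a terminal alkyne: C4 carries one hydrogen and a triple bond to C6, and C6 is attached to a carbon bearing two methyl groups and a methylene group, whose oxygen belongs to an acetate ester. The other, `C[S:2][OH:5]`, is the sulfenic acid: S2 carries a methyl group and O5, and O5 carries H5. One molecule stands on the right, `[CH2:4]=[C:6]([S@@:2](C)=[O:5])C(C)(C)COC(C)=O`. H5 passes from O5 to C4. C4 now bears two hydrogens and is the methylene end of an alkene, with C4-C6 drawn as a double bond. C6 bears no hydrogen on either side. S2 is bonded to C6, to its methyl group and to O5, and the sulfur-oxygen bond, single in the acid, is drawn double in the product. O5 carries no hydrogen there. S2 is drawn as a stereocentre with a defined configuration. The geometries come from B3LYP-D3(BJ)/def2-SVP and stay the same at both levels; each reaction energy is taken between the separate, relaxed molecules of the two sides; all energies are electronic energies in the gas phase. The reaction energy of this step is -27.5 kcal/mol at B3LYP-D3(BJ)/def2-SVP, -29.3 kcal/mol at ωB97M-V/def2-TZVP: a shift of -1.8 kcal/mol. Over 289 counted steps of this class, the median shift is -4.4 kcal/mol, with eight of ten between -5.1 kcal/mol and -2.8 kcal/mol; among those counted, this step lies over that span. On a further step of the class, the class's rule gives that step's reaction energy at ωB97M-V/def2-TZVP as the one at B3LYP-D3(BJ)/def2-SVP less 4.4 kcal/mol, with a margin of 1.6 kcal/mol (how far that span reaches from its median); it is the shift's spread that the margin measures: how near either level comes to the true value is another matter. Applied to this step, the rule turns -27.5 kcal/mol into -31.9 kcal/mol (less 4.4 kcal/mol), against -29.3 kcal/mol at ωB97M-V/def2-TZVP; the difference, 2.6 kcal/mol, is outside the margin.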